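The bonds to be made and broken are read from the labels in `Fc1cccc([N+:6]([CH-:2][CH:5]=[CH2:9])=[CH2:3])c1>>Fc1cccc([N:6]2[CH:2]=[CH:5][CH2:9][CH2:3]2)c1`. As drawn, from left to right, this step is a 1,5-electrocyclisation of a C-vinyl azomethine ylide. One new bond appears, C3-C9, and no drawn bond breaks outright: the other three changes are changes of bond order. The reactant `[CH2:9]=[CH:5][CH-:2][N+:6](=[CH2:3])c1cccc(F)c1` holds its reacting atoms in an open chain of five, running C3, N6, C2, C5, C9, with a methylene carbon at each end. N6 stands inside that chain and bears the formal positive charge. It is doubly bonded to C3 and singly bonded to C2, and its third substituent is a phenyl ring with a fluorine atom meta to N6. C2 bears the formal negative charge and one hydrogen, and it carries the vinyl group made up of C5 and C9. C5 bears one hydrogen. C3 and C9 each bear two hydrogens and nothing else beyond the chain. The fluorinated ring is the one substituent on the chain other than hydrogen, and none of its bonds changes. The two methylene ends are joined: C3-C9 forms. N6-C3 drops to a single bond, C5-C9 drops to a single bond, and C2-C5 rises to a double bond. The product `Fc1cccc([N:6]2[CH:2]=[CH:5][CH2:9][CH2:3]2)c1` carries no formal charges. New in it is a five-membered ring of N6, C2, C5, C9 and C3. C3 and C9 are now adjacent ring methylene carbons, C2 and C5 each bear one hydrogen on the ring's double bond, and N6 is a neutral ring nitrogen bearing the aryl group. Barriers from the reactant at its lowest located minimum, in electronic energy, in the gas phase, on geometries optimised at B3LYP-D3(BJ)/def2-SVP. Between B3LYP-D3(BJ)/def2-SVP and ωB97M-V/def2-TZVP this step's barrier moves by -1.6 kcal/mol: from 8.7 kcal/mol to 7.1 kcal/mol. Among the 49 steps of its class computed alike the median move is -1.6 kcal/mol; between -1.9 kcal/mol and -0.7 kcal/mol lie eight of ten: this step lies inside that span. In eight of ten or more of these steps the class's median, added to the barrier at B3LYP-D3(BJ)/def2-SVP, gave the barrier at ωB97M-V/def2-TZVP to within 0.9 kcal/mol: on a next step of the class computed alike allow for that much. On this step itself 8.7 kcal/mol with the median added gives 7.1 kcal/mol, 0.0 kcal/mol from the 7.1 kcal/mol at ωB97M-V/def2-TZVP: within that allowance; with nothing added the two barriers lie 1.6 kcal/mol apart; this step is one of the 49 steps counted.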